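Neighbours first, in compound P, `O[C@@H]1[C@@H]([C@H](O[C@H]1n1c2ncnc([CH3:7])[c:9]2[c:8]([cH:5]1)-[c:4]1[c:2]([N+:1]([O-])=O)ccc[cH:6]1)CO)O`. Around C8-C4 of compound P, C9 belongs to a fused ring, C5 bears a hydrogen, C2 bears a nitro group and C6 bears a hydrogen. Now the same check on compound Q, `[n:17]1([c:13]2[cH:11]c(N3CCNCCC3)c(F)cc2c(=O)c(C(=O)O)[cH:21]1)-[c:14]1[cH:16]n(C)c[c:15]1[N+:12]([O-:10])=[O:20]`. Of the four atoms beside the axis of compound Q, C15 bears a nitro group, C16 bears a hydrogen, C13 belongs to a fused ring and C21 bears a hydrogen. In each the step is the passage of two joined aromatic rings through a common plane. The pattern at the axis is shared: the nitro group sits on one ring, the fused system on its partner, a pyrrole ring takes part each time, and each ring also carries one hydrogen-bearing neighbour. The source of both geometries and energies is the neural network potential OrbMol v2. The differences start at the axis atoms. In compound P both ends are carbons, and C8-C4 ties a benzene ring bearing the nitro group to a pyrrole fused to a pyrimidine, with a sugar on the pyrrole nitrogen. In compound Q the bond N17-C14 runs from the ring nitrogen of a quinolone to a pyrrole carbon, and here the pyrrole bears the nitro group, plus a methyl group on its own nitrogen. The fused side differs too. In compound P a methyl group stands on the pyrimidine carbon beside C9, H7 being one of its hydrogens, and H6 is the hydrogen on C6. In compound Q the hydrogen H11 sits on the benzene carbon beside C13, H16 on C16 and H21 on C21, and O10 is a nitro oxygen. The fluorine, the carboxylic acid and the amine ring of compound Q lie out at the edge, away from the axis.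

Which of the two has the higher barrier? Hold that question and walk each one through the passage, pairing every neighbour with the one it meets on the other ring.

Compound P goes first. Going through the plane brings C9 of compound P past C6 and C5 past C2. The angle between the two ring planes of compound P reads 4° at the saddle point, against about 90° in the first minimum and about 85° in the second minimum. At the transition state, where C9 of compound P meets C6, H7···H6 is down to 1.94 Å. C2-N1 of compound P turns as well on the way. Counting starts at the starting minimum, with gas-phase electronic energy. The path runs through a saddle point 11.9 kcal/mol above the start for compound P. A single starting conformer stands behind each barrier. The end of compound P lies at 0.4 kcal/mol against the start, which counts as level.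

Compound Q next, with the same bookkeeping. In the flat form of compound Q C13 lines up with C16, and C21 with C15. In the first minimum the twist about N17-C14 of compound Q is about 75°, at the transition state 23°, in the second minimum about 75°. At the saddle point the dihedral angle C13-N17-C14-C15 of compound Q comes to 144°. At the transition state, where C13 of compound Q meets C16, H11···H16 is down to 1.80 Å. Where C21 of compound Q passes C15, H21···O10 closes to 2.00 Å at the transition state. N17-C14 of compound Q goes from 1.41 Å in the first minimum to 1.42 Å in the transition structure and to 1.41 Å in the second minimum. The angle C21-N17-C14 of compound Q is 119° in the first minimum, 118° at the saddle and 120° in the second minimum. C15-N12 of compound Q turns as well on the way. The potential was trained to match ωB97M-V in def2-TZVPD. Its energy profile carries a 19.3 kcal/mol barrier for compound Q. The end minus the start of compound Q is 0.8 kcal/mol, too little to call one the lower. A single saddle point was found in each molecule, and others may exist.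

Back to the question from earlier. From compound P to compound Q the barrier goes up by 7.4 kcal/mol. The axis atoms, the ring carrying the nitro group and the group beside each fused carbon all change between the two drawings. These are different molecules, so a gap in barrier need not come from the axis alone.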